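`C[c:7]1[n:5][n:4][cH:1][n:11][n:8]1.CCO[C:3](C)=[CH2:9]>>CCO[C@@:3]1(C)[C@@:7]2(C)[N:5]=[N:4][C@H:1]([N:11]=[N:8]2)[CH2:9]1`

`C[c:7]1[n:5][n:4][cH:1][n:11][n:8]1.C[C:3](C)=[CH2:9]>>C[C@:7]12[N:5]=[N:4][C@H:1]([N:11]=[N:8]1)[CH2:9][C:3]2(C)C`

The two reactions shown share their class: either one, taken from left to right as drawn, is a Diels-Alder reaction of an azine with an alkene or allene.

Both reactions start from the same azine, a six-membered ring of C7, N5, N4, C1, N11 and N8 with a methyl group on C7 and a hydrogen on C1. In both, it meets an alkene whose double bond is C3-C9, with C9 a methylene end. The right-hand side of each reaction is one bridged molecule. It has two new bonds that the left-hand side lacks: C7-C3 forms and C1-C9 forms. C3-C9 drops to a single bond. In the old ring, C7-N5, C7-N8, N4-C1 and N11-C1 drop to single bonds, while N5-N4 and N8-N11 rise to double bonds. No bond breaks as drawn. C7 and C1 end up as bridgeheads, joined by three two-atom bridges: N5-N4, N8-N11 and C3-C9. The one group that changes sits on C3, an atom that takes on a new bond. In the ethoxy member, C3 carries an ethoxy group, attached through its oxygen, beside a methyl group; in the methyl member, a second methyl group stands in that place. On the right-hand side the group is still on C3, now a ring carbon bonded to C7 and C9.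

Only the level changes; the reaction energies stay electronic and in the gas phase; which member has the lower, that is the more negative, reaction energy is said only for differences above 1.0 kcal/mol; for both members the reaction energy is taken between the separate, relaxed molecules of the two sides, right-hand side less left-hand side; the same structures, those optimised at B3LYP-D3(BJ)/def2-SVP, are used at both levels.

At B3LYP-D3(BJ)/def2-SVP the ethoxy member shows a reaction energy of -15.2 kcal/mol, the methyl member one of -19.8 kcal/mol: a difference of 4.6 kcal/mol, and the methyl member lies lower.

Taken at B3LYP-D3(BJ)/def2-TZVP, the reaction energy is -9.0 kcal/mol in the ethoxy member's case and -14.3 kcal/mol in the methyl member's: the methyl member is lower in reaction energy by 5.3 kcal/mol.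

The difference, the methyl member's reaction energy less the ethoxy member's, is itself a reaction energy: that of a formal exchange, the methyl member's reaction run forwards and the ethoxy member's run backwards.

As the level changes, the ethoxy member's reaction energy shifts by +6.2 kcal/mol, the methyl member's by +5.5 kcal/mol; with its sign, the difference is -4.6 kcal/mol before and -5.3 kcal/mol after the change, 0.7 kcal/mol apart.

For this class the count runs over 319 pairs, which draw on 277 reactions: the median sizes are 5.9 kcal/mol for the shift of a reaction energy and 0.6 kcal/mol for the change of a difference; in eight pairs out of ten the change stays at 1.2 kcal/mol or less; for the 233 pairs that can be ranked at B3LYP-D3(BJ)/def2-SVP, the ranking at B3LYP-D3(BJ)/def2-TZVP is the same in 206, reversed in none and too close to call in 27; this pair is one of the pairs counted for the class.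

For a pair of the class that was not counted, the difference at B3LYP-D3(BJ)/def2-SVP serves as the estimate at B3LYP-D3(BJ)/def2-TZVP, to within 1.2 kcal/mol eight times out of ten; of the 233 ranked pairs the ranking survives in 206; a difference changes by 0.6 kcal/mol in the median, a reaction energy on its own shifts by 5.9 kcal/mol: at least twice as much; the 1.2 kcal/mol reflects how the differences scatter, not how accurate either level is.

This pair: a change of 0.7 kcal/mol in the difference, within the 1.2 kcal/mol that covers eight pairs in ten; at B3LYP-D3(BJ)/def2-SVP as at B3LYP-D3(BJ)/def2-TZVP, the lower reaction energy belongs to the methyl member.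

How often such an estimate holds was counted on some computed cases of the class; for further cases it may hold less often.

For steps of this kind the more reliable ωB97M-V/def2-TZVP puts the reaction energy about 10 kcal/mol lower than B3LYP-D3(BJ)/def2-TZVP does.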